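Which bonds have to change in `C/[N:1]=[N+:9](\C)[N-:4]C(=O)C(F)F.FC(F)[C:5]#[CH:8]>>C[N:1]1[N:9](C)[N:4](C(=O)C(F)F)[C:5](C(F)F)=[CH:8]1`, and how far does its barrier depend on the kind of calculation behind it?

The bonds to be made are N1-C8 and N4-C5. N1-N9 drops to a single bond, and C8-C5 drops to a double bond. As drawn, from left to right, this step is a 1,3-dipolar cycloaddition of an azimine to an alkyne.

Take the two molecules in turn. `C/[N:1]=[N+:9](\C)[N-:4]C(=O)C(F)F` is an open chain of three nitrogens, N1, N9 and N4. N1 carries a methyl group and is joined to N9 by a double bond. N9 carries a second methyl group and the formal positive charge. N4 is joined to N9 by a single bond and carries the formal negative charge. N4 also bears a difluoroacetyl group, which is a carbonyl carbon with a difluoromethyl group on it. The alkyne `[CH:8]#[C:5]C(F)F` has its triple bond between C5 and C8. C5 bears a difluoromethyl group, and C8 bears a hydrogen.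

The two ends of the nitrogen chain are the atoms that take up the alkyne carbons. N1 pairs with C8, the carbon with the hydrogen. N4 pairs with C5, the carbon with the difluoromethyl group. The two groups with fluorine therefore end up on neighbouring ring atoms.

In `C[N:1]1[CH:8]=[C:5](C(F)F)[N:4](C(=O)C(F)F)[N:9]1C` the new bonds close a five-membered ring of N1, N9, N4, C5 and C8, and C8-C5 is its one double bond. N1 now bears C8 beside its methyl group, and N4 bears C5 beside its difluoroacetyl group. All three nitrogens are neutral as drawn.

Both barriers are electronic energies in the gas phase, counted from the complex of the two partners, on geometries from B3LYP-D3(BJ)/def2-SVP. Counted from the separated molecules this step's barrier at B3LYP-D3(BJ)/def2-SVP is 1.3 kcal/mol: the two first bind to a complex 10.8 kcal/mol below them, and it is from that complex that the climb to the saddle point starts; so the barriers here count from it. The depth of the complex is no sharp number here: in a double-zeta basis close partners borrow each other's basis functions, and that lowers both the complex and the transition state by a few kcal/mol against the separated molecules. This step's barrier is 12.1 kcal/mol at B3LYP-D3(BJ)/def2-SVP and 15.2 kcal/mol at ωB97M-V/def2-TZVP: it moves by +3.1 kcal/mol. In its class, 304 steps computed alike, the same change comes to +3.1 kcal/mol in the median and to between +1.9 kcal/mol and +4.6 kcal/mol in eight of ten: this step lies inside that span. The barrier at B3LYP-D3(BJ)/def2-SVP with the class's median added came within 1.5 kcal/mol of the barrier at ωB97M-V/def2-TZVP in eight of ten or more of these steps: allow for as much on a next step of the class. For this step too the sum came within the allowance: 15.2 kcal/mol, 0.0 kcal/mol from its barrier at ωB97M-V/def2-TZVP; without the median added the miss is 3.1 kcal/mol; this step is one of the 304 steps counted.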